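Which bonds change in `N#C[C:9]1=[CH:3]C[CH:8]=[CH:5]1.N#C[C:4]#[CH:6]>>N#C[C:9]1=[CH:5][C@H:8]2C[C@@H:3]1[C:4](C#N)=[CH:6]2`, and what does the barrier of this step come to at two levels of theory on one set of geometries?

As drawn, from left to right, this step is a Diels-Alder reaction with an alkyne as the dienophile.

Two bonds have to be made, C3-C4 and C8-C6, and no bond breaks; four others change their order: C9-C5, C3-C9, C5-C8 and C4-C6. The diene is `N#C[C:9]1=[CH:3]C[CH:8]=[CH:5]1`, a ring of five carbons. Its two double bonds are C3-C9 and C5-C8, joined through the single bond C9-C5. The fifth ring atom is a methylene carbon bonded to C3 and to C8, so the two diene ends are linked through that carbon. C3, C5 and C8 each bear one hydrogen. C9 bears a cyano group and no hydrogen, which places that group on an inner carbon of the diene.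

The dienophile is `N#C[C:4]#[CH:6]`, an alkyne with the triple bond C4-C6. C4 bears a cyano group and C6 bears one hydrogen. The new bonds pair the diene ends with the alkyne carbons: C3 with C4, and C8 with C6. C3-C9 drops to a single bond, and C5-C8 drops to a single bond. C9-C5 rises to a double bond, and the triple bond C4-C6 becomes a double bond.

The product is `N#C[C:9]1=[CH:5][C@H:8]2C[C@@H:3]1[C:4](C#N)=[CH:6]2`, a bicycle in which the methylene carbon bridges C3 and C8. Each of these two atoms now bears one hydrogen and three ring bonds, and both cyano-bearing carbons, C9 and C4, are bonded to C3.

On geometries from B3LYP-D3(BJ)/def2-SVP throughout: electronic energies in the gas phase, with barriers from the separated molecules.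

17.9 kcal/mol at M06-2X/def2-TZVP, 17.8 kcal/mol at ωB97M-V/def2-TZVP: this step's barrier moves by -0.1 kcal/mol between the two.

The class's own record, 78 steps computed alike: a median move of +0.1 kcal/mol, eight of ten from -0.5 kcal/mol to +0.7 kcal/mol: this step lies inside that span.

Between M06-2X/def2-TZVP and ωB97M-V/def2-TZVP the class's median move is small, +0.1 kcal/mol: on a next step of this class computed alike it is the allowance that counts: 0.6 kcal/mol around the barrier at M06-2X/def2-TZVP with the median added, as in eight of ten or more of these steps.

For this step the sum is 18.0 kcal/mol and the barrier at ωB97M-V/def2-TZVP 17.8 kcal/mol: 0.2 kcal/mol apart, within the allowance; taken as it is, the barrier at M06-2X/def2-TZVP misses that at ωB97M-V/def2-TZVP by 0.1 kcal/mol; this step is itself among the 78 steps counted.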